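`[F:3][C:1][F:5].CC(C)(c1cccc(Cl)c1)[C:4]#[CH:2]`

Two fluorine atoms, F3 and F5, sit on C1 of the first molecule, and C1 carries nothing else. In the second molecule, C2 and C4 are joined by a triple bond. C2 bears one hydrogen, and C4 bears a carbon with no hydrogen on it. That neighbouring carbon holds two methyl groups and a benzene ring, and the ring has a chlorine meta to the point of attachment. The step is drawn as `[F:3][C:1][F:5].CC(C)(c1cccc(Cl)c1)[C:4]#[CH:2]>>CC(C)(c1cccc(Cl)c1)[C:4]1=[CH:2][C@@:1]1([F:3])[F:5]`. The step drawn here, read from left to right, is an addition of a singlet carbene to an alkyne (a cyclopropene forms).

The carbene has just three atoms: C1 with its two fluorines, two bonds in all and no hydrogen. Neither molecule has a formal charge drawn on it. The bonds that change as drawn all lie at C1, C2 and C4. Two bonds form, and C1 is an end of each: C1-C2 is a new bond to the alkyne end that bears the hydrogen, and C1-C4 is a new bond to the alkyne end that bears the substituted carbon. No bond breaks. The link between C2 and C4 stays in place, drawn as a triple bond in the alkyne and as a double bond in the product. The two methyl groups, the benzene ring and the chlorine are drawn the same on both sides. The product holds a new three-membered ring of C1, C2 and C4, with the double bond between C2 and C4. C1 now bears two fluorines and two ring bonds, C2 keeps its hydrogen, and C4 keeps its substituted carbon.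

Both barriers are electronic energies in the gas phase, counted from the separated molecules, on geometries from B3LYP-D3(BJ)/def2-SVP. At M06-2X/def2-TZVP this step's barrier is 10.4 kcal/mol, at ωB97M-V/def2-TZVP 12.2 kcal/mol: a move by +1.8 kcal/mol. Of its class 30 steps are computed alike: for them that move has a median of +1.6 kcal/mol, and eight of ten lie between +0.9 kcal/mol and +1.8 kcal/mol: this step lies at the upper edge of that span. For a next step of this class computed alike: add the class's median to the barrier at M06-2X/def2-TZVP and allow for 0.7 kcal/mol: in eight of ten or more of these steps the sum lay that near the barrier at ωB97M-V/def2-TZVP. For this step the sum is 12.0 kcal/mol and the barrier at ωB97M-V/def2-TZVP 12.2 kcal/mol: 0.2 kcal/mol apart, within the allowance; taken as it is, the barrier at M06-2X/def2-TZVP misses that at ωB97M-V/def2-TZVP by 1.8 kcal/mol; this step is itself among the 30 steps counted.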